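Take the drawing first, class: `c1(OC2CC(C)(C)NC(C)(C)C2)nnc(cc1)-c1c(cc(cc1)-c1ccnc([c:6]1)OC[CH:9]=[CH2:2])O>>[c:6]12c(ccnc1OC[CH:9][CH2:2]2)-c1ccc(-c2nnc(OC3CC(C)(NC(C)(C)C3)C)cc2)c(c1)O`. What sits on the reacting atoms? In the reactant, C6 is the radical carbon of the pyridine ring. One neighbour of C6 carries the allyloxy oxygen, and the other carries an aryl ring. The pyridazine and the piperidine ring stand on the other side of that aryl ring. C2 is the methylene end of the allyl group, and C9 is its middle carbon, double-bonded to C2. So which bonds change? C2-C6 forms, and C2-C9 falls to a single bond. In the product, you see the radical on C9. The drawing shows a closure of a six-membered ring by an aryl radical on an allyl group.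

What would you predict from the drawing alone? The forecaster reasoned that the aryl radical would be very reactive. It expected a weak pi bond and that radical to give way to a strong carbon-carbon bond and a much more stable alkyl radical, so the transition state should be early. The forecaster concluded that C2 and C6 should stay well apart there. The forecaster thought the tether would be the main penalty. It expected that penalty to raise the barrier over that of an aryl radical adding to an alkene between two molecules.

Now the transition state. How far apart do C2 and C6 stand? The optimised structure has a C2-C6 separation of 2.31 Å at the saddle point. The guess of 2.30 Å for C2-C6 is 0.01 Å shorter than the calculated value. And the double bond? In the reactant you see a C2-C9 distance of 1.32 Å at the reactant end of the path, and the transition state has C2-C9 measuring 1.35 Å in the transition structure. Turn to the product, where you find C2-C6 measuring 1.51 Å at the product end beside a C2-C9 length of 1.48 Å at the product end of the path.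

How high is the barrier, then? Both energies and geometries were taken from a neural network potential, OrbMol v2. The scale is gas-phase electronic energy, from the starting minimum. The calculation returns a 6.9 kcal/mol barrier. The blind forecast of 8.0 kcal/mol for the barrier lies 1.1 kcal/mol over the calculated value. And where does the step finish? You arrive at a reaction energy of -37.3 kcal/mol, from one end of the path to the other. The path was followed from a single initial conformer. The potential was trained to match ωB97M-V in def2-TZVPD.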